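`COC(=O)[C@@H](C)[c:6]1[n:5][s:2][c:4](=O)[o:8]1`

A: Start with C6. It is bonded to N5 and O8 in the ring, and it carries a carbon that bears one hydrogen, a methyl group and the methyl ester group.

B: And the other side of the ring?

A: C4 is bonded to S2 and O8 and carries a carbonyl oxygen outside the ring. S2 has just its two ring neighbours, N5 and C4, and bears no substituent.

B: The ring as drawn has five members. The ester group stands one carbon away from C6, and the side chain holds a stereocentre that is drawn the same on both sides.

A: Here is the step as drawn: `COC(=O)[C@@H](C)[c:6]1[n:5][s:2][c:4](=O)[o:8]1>>COC(=O)[C@@H](C)[C:6]#[N+:5][S-:2].O=[C:4]=[O:8]`. As drawn, from left to right, this step is a loss of carbon dioxide from a 1,3,4-oxathiazol-2-one to a nitrile sulfide.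

B: Which bonds go?

A: C6-O8 and S2-C4 break. That makes two bonds broken and none newly formed in the drawing. C4 leaves with its two oxygens. C6, N5 and S2 stay on the side chain as a linear unit, drawn with a triple bond between C6 and N5, a formal positive charge on N5 and a formal negative charge on S2.

B: What would one expect from these structures alone, with no number at hand?

A: The forecaster reasoned that the substituent on C6 would do little to stabilise cationic character there. It concluded that the barrier should be that of an unactivated ring with two ring bonds to break.

B: And the sequence of the two cleavages?

A: The forecaster expected C6-O8 to stretch first. As that bond lengthened, C6 should gain cationic character spread over N5 and S2. S2-C4 should then give way as the carbon dioxide fragment departed. Both events were expected in one concerted motion through a single transition state.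

B: Where should that transition state lie?

A: The forecaster judged that reactant and products would be roughly balanced in energy, and it expected the transition state near the middle of the path.

B: Then let us walk the path. What are the terms?

A: Energies are given in electronic energy at B3LYP-D3(BJ)/def2-SVP in the gas phase, unless something else is named, and a barrier is counted from the minimum at the reactant end of the path. By bond order is meant the Wiberg bond order in the IAO basis.

B: Where do the two ring bonds stand partway up the climb?

A: Look at the two ring bonds that must go, one on each side of O8 and C4. At 27% of the stretch of the path in which the bonds change the electronic energy at B3LYP-D3(BJ)/def2-SVP in the gas phase is 25.9 kcal/mol above the minimum at the reactant end of the path, with C6-O8 at 1.77 Å (bond order 0.61), S2-C4 at 2.02 Å (0.77).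

B: Where is the top of the climb?

A: The transition state lies at 49% of the stretch of the path in which the bonds change. The climb comes out as a barrier of 33.6 kcal/mol in electronic energy above the minimum at the reactant end of the path at B3LYP-D3(BJ)/def2-SVP in the gas phase, and as a barrier of 40.7 kcal/mol in electronic energy above the minimum at the reactant end of the path at ωB97M-V/def2-TZVP//B3LYP-D3(BJ)/def2-SVP in the gas phase.

B: What about the figure from the structures?

A: On the height, the blind forecast of 33.0 kcal/mol for the barrier in electronic energy above the minimum at the reactant end of the path at B3LYP-D3(BJ)/def2-SVP in the gas phase lies 0.6 kcal/mol under the calculated value and counts as a hit.

B: Which of the two ring bonds do I watch at the saddle point, and how does its place on the path read?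

A: Compare the pair directly. At the transition state, S2-C4 is less advanced than C6-O8. The blind forecast that the transition state would be central does not hold: judged by how far the bond changes have come, the transition state is late.

B: Do the two ring bonds go one after the other, or in the same motion? Give me a marker for each.

A: The marker is the point where each bond has covered half of its own change. C6-O8 is half changed at 32% of the stretch of the path in which the bonds change, and S2-C4 is half changed at 49% of that stretch. As to the sequence, the blind forecast that C6-O8 would change before S2-C4 along the path holds: along the path C6-O8 changes before S2-C4.

B: What is there to look at past the saddle point?

A: The same two ring bonds once more. At 75% of the stretch of the path in which the bonds change the electronic energy at B3LYP-D3(BJ)/def2-SVP in the gas phase is 27.6 kcal/mol above the minimum at the reactant end of the path, with C6-O8 at 2.31 Å (bond order 0.06), S2-C4 at 2.45 Å (0.26). The point at 75% of that stretch is not the path's end: its energy stands 17.7 kcal/mol above the minimum at the product end of the path. The step as a whole has a 9.9 kcal/mol reaction energy in electronic energy between the minima at the two ends of the path at B3LYP-D3(BJ)/def2-SVP in the gas phase. At this level the step is more uphill than the rough balance that the forecaster expected.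

B: How many stages does the path run in?

A: The blind forecast that the path would run in one stage holds: the path runs in one stage.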